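`C[C:9]#[N+:2][O-:6].O=[N+]([O-])/[CH:3]=[CH:4]/C(F)(F)F`

Two bonds have to be made here: C9-C3 forms between the carbon of the nitrile oxide and one alkene carbon, and O6-C4 forms between the oxygen of the nitrile oxide and the other alkene carbon. In the same step C9-N2 drops from a triple to a double bond and C3-C4 drops to a single bond. Nothing is drawn as breaking away: every atom stays attached to its old neighbours, and the two molecules simply become one.

One reactant is acetonitrile oxide, `C[C:9]#[N+:2][O-:6]`. Reading along the chain, a methyl group sits on C9, C9 is joined to N2, and N2 is joined to O6. N2 carries a formal positive charge and O6 a formal negative charge. The other reactant is `O=[N+]([O-])/[CH:3]=[CH:4]/C(F)(F)F`, an alkene with one substituent at each end. C3 bears a nitro group and one hydrogen, C4 bears a trifluoromethyl group and one hydrogen, and the two groups are drawn trans.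

The product is `C[C:9]1=[N:2][O:6][C@H:4](C(F)(F)F)[C@H:3]1[N+](=O)[O-]`, an isoxazoline. Its ring has five atoms, which run C9, N2, O6, C4, C3 and back to C9. The methyl group stays on C9, outside the ring, and C9-N2 is the one double bond in the ring. O6 now sits between N2 and C4. The nitro group ends up on C3, the ring carbon next to C9, and the trifluoromethyl group ends up on C4, the ring carbon next to O6. Each of these two carbons keeps its hydrogen and is a stereocentre in the product as drawn. The formal charges on N2 and O6 are gone, and the nitro group keeps its own pair of charges.

This reaction's class has a card, which rests on 37 reactions of our own computing; each is, as drawn, a 1,3-dipolar cycloaddition of a nitrile oxide to an alkene, and has a path that joins its two ends; all of them pair a nitrile oxide with an (E)-1,2-disubstituted alkene, and have 13 to 16 non-hydrogen atoms in all. The level is ωB97M-V/def2-TZVP//B3LYP-D3(BJ)/def2-SVP in the gas phase, the energies are electronic, and a barrier counts from the separated molecules. The card's barriers have a median of 11.5 kcal/mol; eight of ten lie between 8.7 kcal/mol and 14.1 kcal/mol. With each member left out in turn, the median of the others misses its barrier by 1.8 kcal/mol on the mean and comes within two kcal/mol for 65% of them. The card's estimate for this reaction, made without it, comes to 11.5 kcal/mol. Computed for this reaction itself, the barrier is 7.1 kcal/mol. Against the card's middle eight tenths this barrier lies under the span's lower end. The estimate is 4.4 kcal/mol too high; this miss is larger than the card's mean error, 1.8 kcal/mol. At the saddle point, C9-C3: between 2.10 Å and 2.23 Å in eight of ten of the card's reactions, 2.18 Å by the card's estimate, 2.23 Å in the calculation; O6-C4: between 2.22 Å and 2.42 Å in eight of ten of the card's reactions, 2.31 Å by the card's estimate, 2.13 Å in the calculation. As judged by how far its bonds have changed, the saddle point is early.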